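The bonds to make and break stand on the labelled reaction `COc1ccc([C:6](=[O:3])[CH:9]=[C:1]=[O:8])cc1.C[C:5]#[CH:2]>>COc1ccc(-[c:6]2[o:3][c:5](C)[cH:2][c:1](=[O:8])[cH:9]2)cc1`.

As drawn, from left to right, this step is a [4+2] cycloaddition of an alpha-oxoketene with an alkyne to a 4H-pyran-4-one.

Two bonds form, O3-C5 and C1-C2, and no drawn bond breaks outright. In the ketene partner, `COc1ccc([C:6](=[O:3])[CH:9]=[C:1]=[O:8])cc1`, a chain of three carbons runs from the ketone carbon C6, which carries O3 and the aryl ring, through C9, which carries one hydrogen, to the ketene carbon C1, which carries O8. The aryl ring has a methoxy group para to C6. The alkyne, `C[C:5]#[CH:2]`, is propyne: C2 is the end of the triple bond and carries one hydrogen, and C5 carries the methyl group. The labels fix the orientation: the ketone oxygen bonds to the alkyne carbon with the methyl group, and the ketene carbon bonds to the alkyne carbon with the hydrogen. Written with localised bonds, O3-C6 drops to a single bond, C9-C1 drops to a single bond and C6-C9 rises to a double bond, while the triple bond C5-C2 becomes a double bond. The product, `COc1ccc(-[c:6]2[cH:9][c:1](=[O:8])[cH:2][c:5](C)[o:3]2)cc1`, has a six-membered ring of O3, C5, C2, C1, C9 and C6. The methyl group stands on C5 on one side of the ring oxygen, and the aryl ring stands on C6 on the other side. C1, opposite O3, bears O8 as the ring carbonyl, with C2 and C9 flanking it, each carrying its hydrogen.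

The zero of every barrier is the separated molecules; the barriers told here are electronic energies, all at B3LYP-D3(BJ)/def2-SVP; nothing was optimised in a solvent model: the gas-phase geometries are kept, and the energy in such a model is computed on them as they are.

For this step the calculation gives a barrier of 12.7 kcal/mol in the gas phase and of 14.0 kcal/mol in a conductor-like polarizable continuum model of toluene: a change of +1.3 kcal/mol.

Across the 277 steps counted in this class, the shifts centre on a median of +1.4 kcal/mol, with eight of ten inside +0.8 kcal/mol to +1.8 kcal/mol; this step is one of the counted; it lies within that span.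

As for a further step of this class, the class's rule gives that step's barrier in the conductor-like model of toluene as the one in the gas phase plus 1.4 kcal/mol, the margin being 0.6 kcal/mol (so far does the span reach from its median); the margin tells how well the one medium's barrier can stand in for the other's, nothing on the continuum model's accuracy.

This step's barrier by the rule is 12.7 kcal/mol plus 1.4 kcal/mol, which is 14.1 kcal/mol; in the conductor-like model of toluene the calculation finds 14.0 kcal/mol; the gap, 0.1 kcal/mol, lies inside the margin; without the 1.4 kcal/mol of the rule the gap is 1.3 kcal/mol. B3LYP-D3(BJ)/def2-SVP puts this step's gas-phase barrier too low: on the same geometries ωB97M-V/def2-TZVP gives 20.4 kcal/mol.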